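How far has each new bond come by the time this pair of molecules reaches its saddle point? The reaction as drawn is `CC(=O)[C:9]#[N+:1][O-:3].CN(c1ccccc1)[C:6]#[N:2]>>CC(=O)[c:9]1[n:1][o:3][c:6](N(C)c2ccccc2)[n:2]1`. As drawn, from left to right, this step is a 1,3-dipolar cycloaddition of a nitrile oxide to a cyano group. Partner A is `CC(=O)[C:9]#[N+:1][O-:3]`, which bears N1, O3 and C9, and partner B is `CN([C:6]#[N:2])c1ccccc1`, which bears N2 and C6.

Start with what the drawing alone can tell. In partner A, C9 carries an acetyl group and a triple bond to N1, and N1, formally positive, is bonded to O3, formally negative. In partner B, C6 carries a triple bond to N2 and a nitrogen that bears a methyl group and a phenyl ring. Two bonds form, C9-N2 and O3-C6, and a five-membered ring closes through C9, N1, O3, C6 and N2.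

The drawing leaves several things open. Does one passage make both bonds, or does an intermediate stand between them? The path has a single stage. Then what is the order of events within that passage? Along the path O3-C6 lags behind C9-N2.

What does the saddle point look like, then? The optimised structure has 2.00 Å for C9-N2 and 2.45 Å for O3-C6 at the transition state. Against these stand C9-N2 measuring 1.37 Å at the product end of the path and O3-C6 measuring 1.35 Å.

A distance tells us nothing directly about how much bond is present, and a measure of bonding has to be named. Here bond orders are Wiberg bond orders in the IAO basis and charges are IAO charges, at B3LYP-D3(BJ)/def2-SVP. The same structure carries a bond order of 0.33 for C9-N2 at the transition state and a bond order of 0.15 for O3-C6. Among the bonds already present, it has a bond order of 1.41 for N1-O3, a bond order of 2.05 for C9-N1 and a bond order of 2.46 for N2-C6. How much of the journey do the new bonds represent? C9-N2 stands at 27% of its change in bond order, and O3-C6 stands at 14% of its change in bond order. Where, then, does this point lie between the two ends? On average the two forming bonds stand at 20% of their change in bond order, and the saddle point is early.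

Only now does the energy come in, and its convention has to be stated: energies are given in free energy (harmonic, 1 M) at ωB97M-V/def2-TZVP//B3LYP-D3(BJ)/def2-SVP in the gas phase and a barrier is counted from the complex of the two partners, unless something else is named. How high is the climb? The calculation gives a 22.7 kcal/mol barrier above the complex of the two partners, in free energy (harmonic, 1 M) at ωB97M-V/def2-TZVP//B3LYP-D3(BJ)/def2-SVP in the gas phase.

Which partner gives electrons on the way up? At the saddle point, partner B has given up 0.05 e of charge at the transition state, and partner A has taken up 0.05 e of charge at the transition state. Which pairing of frontier orbitals lies closer? The gap from the HOMO of partner B to the LUMO of partner A at B3LYP-D3(BJ)/def2-SVP, 4.0 eV, is smaller than the gap from the HOMO of partner A to the LUMO of partner B at B3LYP-D3(BJ)/def2-SVP, 7.0 eV.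

What does it cost to bend each partner into shape? In the calculation, the electronic distortion energy of partner B at B3LYP-D3(BJ)/def2-SVP in the gas phase, 3.8 kcal/mol, is smaller than that of partner A, 18.7 kcal/mol. How does that cost stand against the attraction between the bent partners? The 18.7 kcal/mol of electronic energy to distort partner A, the 3.8 kcal/mol of electronic energy to distort partner B and the electronic interaction energy of -15.9 kcal/mol between them add up to the barrier of 6.6 kcal/mol in electronic energy above the separated molecules at B3LYP-D3(BJ)/def2-SVP in the gas phase.

Where does the step end? It closes with a -48.2 kcal/mol reaction energy between the minima at the two ends of the path, in free energy (harmonic, 1 M) at ωB97M-V/def2-TZVP//B3LYP-D3(BJ)/def2-SVP in the gas phase.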